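`COC(=O)C[C@@:8]1([N+:4](C)(C)[O-:1])CC[CH2:7]1`

C8 is a carbon of a four-membered ring. It bears a methylene group that leads to a methyl ester, and it also bears N4, a positively charged nitrogen with two methyl groups and the negatively charged oxygen O1. Its ring neighbour C7 carries H7. The reaction as drawn is `COC(=O)C[C@@:8]1([N+:4](C)(C)[O-:1])CC[CH2:7]1>>COC(=O)C[C:8]1=[CH:7]CC1.C[N:4](C)[OH:1]`. The step drawn here, read from left to right, is a Cope elimination. H7 leaves C7 and ends on O1, so the H7-O1 bond forms and the H7-C7 bond breaks. The C8-N4 bond breaks as well, and C7-C8 rises to a double bond. The products are a ring alkene that keeps the ester side chain and a neutral hydroxylamine.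

The forecaster reasoned that separated charges becoming two neutral molecules should release energy. It also expected relief at C8 as that carbon turned planar. It thought the double bond inside the four-membered ring would take back part of that gain. The forecaster concluded that the reaction should run moderately downhill. On the climb, the forecaster reasoned that the almost flat ring would hold H7 close to the C8-N4 bond at little torsional cost. It expected the oxide oxygen to act as a good internal base.

Energies need a convention: unless the sentence names something else, read every energy as electronic energy at ωB97M-V/def2-TZVP on geometries from B3LYP-D3(BJ)/def2-SVP in the gas phase and every barrier as measured from the reactant at its lowest located minimum. The calculation finds a barrier of 31.8 kcal/mol above the reactant at its lowest located minimum, in electronic energy at ωB97M-V/def2-TZVP//B3LYP-D3(BJ)/def2-SVP in the gas phase. The blind forecast of 26.0 kcal/mol for the barrier in electronic energy above the reactant at its lowest located minimum at ωB97M-V/def2-TZVP//B3LYP-D3(BJ)/def2-SVP in the gas phase was 5.8 kcal/mol too low. Zero-point energy comes next, with a barrier of 27.3 kcal/mol above the reactant at its lowest located minimum, in electronic energy with zero-point energy at ωB97M-V/def2-TZVP//B3LYP-D3(BJ)/def2-SVP in the gas phase. Enthalpy follows, with a barrier of 27.6 kcal/mol above the reactant at its lowest located minimum, in enthalpy at ωB97M-V/def2-TZVP//B3LYP-D3(BJ)/def2-SVP in the gas phase. For free energy the calculation has a barrier of 26.8 kcal/mol above the reactant at its lowest located minimum, in free energy (harmonic, 1 atm) at ωB97M-V/def2-TZVP//B3LYP-D3(BJ)/def2-SVP in the gas phase. The treatment of low modes after Grimme places the entropy of each vibration between that of a harmonic oscillator and that of a free rotor, closer to the rotor the softer the vibration, while zero-point energy and enthalpy stay harmonic. That treatment yields a barrier of 26.9 kcal/mol above the reactant at its lowest located minimum, in free energy (low modes after Grimme, 1 atm) at ωB97M-V/def2-TZVP//B3LYP-D3(BJ)/def2-SVP in the gas phase. With the molar standard state, the harmonic treatment gives a barrier of 26.8 kcal/mol above the reactant at its lowest located minimum, in free energy (harmonic, 1 M) at ωB97M-V/def2-TZVP//B3LYP-D3(BJ)/def2-SVP in the gas phase. The low-mode treatment under that standard state gives a barrier of 26.9 kcal/mol above the reactant at its lowest located minimum, in free energy (low modes after Grimme, 1 M) at ωB97M-V/def2-TZVP//B3LYP-D3(BJ)/def2-SVP in the gas phase. Another starting point is the path's own end, where the calculation shows a barrier of 31.8 kcal/mol above the minimum at the reactant end of the path, in electronic energy at ωB97M-V/def2-TZVP//B3LYP-D3(BJ)/def2-SVP in the gas phase.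

The step ends in a reaction energy that comes to 3.9 kcal/mol between the minima at the two ends of the path, in electronic energy at ωB97M-V/def2-TZVP//B3LYP-D3(BJ)/def2-SVP in the gas phase. The same ends show a reaction energy that comes to 0.8 kcal/mol between the minima at the two ends of the path, in electronic energy at B3LYP-D3(BJ)/def2-SVP in the gas phase. The two sides show a reaction energy that comes to 11.5 kcal/mol between the separate, relaxed molecules of the two sides, in electronic energy at ωB97M-V/def2-TZVP//B3LYP-D3(BJ)/def2-SVP in the gas phase. The blind forecast of -9.0 kcal/mol for the reaction energy in electronic energy between the separate, relaxed molecules of the two sides at ωB97M-V/def2-TZVP//B3LYP-D3(BJ)/def2-SVP in the gas phase was 20.5 kcal/mol too low.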